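I start with what the forecaster could see. It could see the structures, the bonds that change, the level and the medium. It could see no number of the calculation. So I take the same position and read the drawing before anything else.

The step as drawn is `CS/[CH:2]=[CH:8]/[CH:7]=[CH2:1].CCC[CH:5]=[O:3]>>CCC[C@H:5]1[CH2:1][CH:7]=[CH:8][C@H:2](SC)[O:3]1`. As drawn, from left to right, this step is a hetero-Diels-Alder reaction of a diene with a heterodienophile. Partner A is `[CH2:1]=[CH:7]/[CH:8]=[CH:2]/SC`, which bears C1, C2, C7 and C8, and partner B is `CCC[CH:5]=[O:3]`, which bears O3 and C5.

I go through the labels one at a time. C1 is the methylene end of partner A. C2 is the other end of that chain, and it carries the methylthio group. C7 and C8 are the two inner carbons. C5 is the carbonyl carbon of partner B, and it carries the propyl chain. O3 is the carbonyl oxygen. Two bonds form: C1-C5 and C2-O3. C7-C8 rises to a double bond. C1-C7 drops to a single bond. C8-C2 drops to a single bond. C5-O3 drops to a single bond. The ring of the product, as drawn, has six atoms: C5, C1, C7, C8, C2 and O3. I commit to these changes before any energy enters.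

The forecaster reasoned that the methylthio group on C2 would push electron density through the diene toward C1. It thought C1 would be the most nucleophilic carbon. It judged C5 to be the electrophilic end of the aldehyde. The forecaster concluded that the bonding at the transition state should develop chiefly in C1-C5. It expected C1-C5 to be the tighter contact. It expected C2-O3 to stay long and only begin to form. The forecaster judged an uncatalysed carbonyl to be only a moderate dienophile. It reasoned that the donor on the diene and the polar match should bring the barrier down somewhat. It thought the diene would be only partly distorted at the transition state. The forecaster reasoned that one bond well on its way and the other barely started should place the transition state at the centre of the path.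

Now I ask how high the barrier is. What follows is electronic energy at ωB97M-V/def2-TZVP on geometries from B3LYP-D3(BJ)/def2-SVP in the gas phase, with each barrier counted from the separated molecules, wherever nothing else is named. On the geometries optimised at B3LYP-D3(BJ)/def2-SVP, the saddle point's and those of the minima on both sides, the barrier in electronic energy above the separated molecules in the gas phase comes to 18.5 kcal/mol at B3LYP-D3(BJ)/def2-SVP, 22.6 kcal/mol at M06-2X/6-311+G(d,p), 24.1 kcal/mol at M06-2X/def2-TZVP, 23.2 kcal/mol at ωB97X-D/6-311+G(d,p) and 23.5 kcal/mol at ωB97M-V/def2-TZVP. The blind forecast of 22.0 kcal/mol for the barrier in electronic energy above the separated molecules at ωB97M-V/def2-TZVP//B3LYP-D3(BJ)/def2-SVP in the gas phase proved 1.5 kcal/mol too low, which counts as a hit.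

I also want the energy of the step as a whole. The calculation arrives at a reaction energy of -29.7 kcal/mol in electronic energy between the separate, relaxed molecules of the two sides at ωB97M-V/def2-TZVP//B3LYP-D3(BJ)/def2-SVP in the gas phase. Next I swap the medium. At B3LYP-D3(BJ)/def2-SVP, in electronic energy, the SMD (solvation model based on density) continuum model of acetonitrile in place of the gas phase raises the barrier, counted from the separated molecules, by 1.3 kcal/mol. At B3LYP-D3(BJ)/def2-SVP, in electronic energy, the SMD (solvation model based on density) continuum model of toluene in place of the gas phase moves the barrier, counted from the separated molecules, by 0.9 kcal/mol: the two values count as about the same.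

I leave the energies and go to the geometry of the saddle point. Its reacting atoms form a ring of six atoms, and its shape is exo. I take the forming carbon-carbon bond. The optimised structure has a C1-C5 distance of 1.94 Å at the transition state. The forecast of 2.05 Å for C1-C5 proved 0.11 Å too long, which counts as a hit. At the close of the path I note a C1-C5 distance of 1.53 Å at the product end of the path.

Now the forming carbon-oxygen bond. In the same saddle point I find a C2-O3 distance of 2.18 Å at the transition state. The forecast of 2.45 Å for C2-O3 proved 0.27 Å too long. The closed ring has a C2-O3 distance of 1.40 Å at the product end of the path.

I write down the frontier orbitals of the separate partners. Partner A has the HOMO of partner A at -5.6 eV at B3LYP-D3(BJ)/def2-SVP and the LUMO of partner A at -0.9 eV at B3LYP-D3(BJ)/def2-SVP. Partner B has the HOMO of partner B at -6.9 eV at B3LYP-D3(BJ)/def2-SVP and the LUMO of partner B at -0.7 eV at B3LYP-D3(BJ)/def2-SVP. Two pairings are open across the partners. The gap from the HOMO of partner B to the LUMO of partner A at B3LYP-D3(BJ)/def2-SVP, 6.1 eV, is larger than the gap from the HOMO of partner A to the LUMO of partner B at B3LYP-D3(BJ)/def2-SVP, 4.8 eV.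

One question remains: how far has each bond come at the saddle point? The bond orders are of Wiberg's kind, in the IAO basis and the charges are IAO charges, at B3LYP-D3(BJ)/def2-SVP. The forming bonds appear as C1-C5 with a bond order of 0.52 at the transition state and C2-O3 with a bond order of 0.25. The chain of partner A shows C7-C8 with a bond order of 1.45, C1-C7 with a bond order of 1.36 and C8-C2 with a bond order of 1.41. The carbonyl of partner B shows C5-O3 with a bond order of 1.41.

I set each charge beside its starting value. The carbonyl carbon has 0.28 e on C5 at the reactant end of the path and 0.17 e on C5 at the transition state. The carbonyl oxygen has -0.39 e on O3 at the reactant end of the path and -0.51 e on O3 at the transition state. The carbon with the methylthio group has -0.25 e on C2 at the reactant end of the path and -0.14 e on C2 at the transition state. The methylene end has -0.31 e on C1 at the reactant end of the path and -0.29 e on C1 at the transition state.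

Now the path itself. Along the path the bonds change in one stage. The calculation assigns a synchronicity of 0.65 at the transition state. C1-C5 has covered 53% of the way to its product bond order at the transition state. C2-O3 has covered 26% of the way to its product bond order. On average the two forming bonds stand at 39% of their change in bond order. The blind forecast that the transition state would be central does not hold: the transition state is early.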